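`C[S@+:3]([CH2:2][C:8](C1CCC1)=[CH2:7])[CH2-:1]`

The bonds to be made and broken, C7-C1 and C2-S3, stand in this reaction: `C[S@+:3]([CH2:2][C:8](C1CCC1)=[CH2:7])[CH2-:1]>>C[S:3][CH2:1][CH2:7][C:8](C1CCC1)=[CH2:2]`.

The step drawn here, read from left to right, is a [2,3]-sigmatropic rearrangement of an allylic sulfonium or ammonium ylide.

What is the molecule on the left? It is a sulfonium ylide. S3 bears the formal positive charge and three carbons: a methyl group, the methylene C1 with the formal negative charge, and the allylic methylene C2. C2 is bonded to C8, and C8 is joined by a double bond to the methylene C7. C8 also bears a cyclobutyl group, a ring of four carbons. C1, C2 and C7 have only hydrogens as further substituents.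

What is the molecule on the right? It is a neutral sulfide with no formal charges. S3 bears the methyl group and C1. C1 is bonded to C7, and C7 to C8. C8 is joined by a double bond to the methylene C2.

Which bonds differ between the two sides? C7-C1 forms, a new carbon-carbon bond between the ylide carbon and a methylene end of the alkene. C2-S3 breaks, and C2 leaves sulfur. C8-C2 rises to a double bond, and C7-C8 drops to a single bond. At the transition state, S3, C1, C7, C8 and C2 form a ring of five atoms.

The energies are electronic, in the gas phase; a reaction energy is the difference between the reactant and the product, each at its lowest located minimum; only the level of the energy changes: the geometries are those of B3LYP-D3(BJ)/def2-SVP.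

From B3LYP-D3(BJ)/def2-SVP to B3LYP-D3(BJ)/def2-TZVP this step's reaction energy goes from -56.0 kcal/mol to -49.0 kcal/mol; the shift is +7.0 kcal/mol.

In this class, with 43 steps counted, the shift has a median of +5.6 kcal/mol, eight of ten from +1.6 kcal/mol to +6.2 kcal/mol; among those counted, this step lies over that span.

As to a further step of the class, the estimate of the reaction energy at B3LYP-D3(BJ)/def2-TZVP is the value at B3LYP-D3(BJ)/def2-SVP plus 5.6 kcal/mol, allowing 4.0 kcal/mol (how far the span above reaches from its median); it is the shift's spread that the margin measures: how near either level comes to the true value is another matter.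

Worked on this step, -56.0 kcal/mol plus 5.6 kcal/mol makes -50.4 kcal/mol; at B3LYP-D3(BJ)/def2-TZVP the calculation gives -49.0 kcal/mol, 1.4 kcal/mol away, inside the margin; since the margin is the span's longer side, a step beyond the end nearer the median can still lie inside it.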